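`C[C:5](C)([N:3]=[C:9]=O)[NH2:8]`

Start with what you can see on C5: two methyl groups, the amino nitrogen N8 with its two hydrogens, and N3, the nitrogen end of an isocyanate group, all on one carbon, in the reaction `C[C:5](C)([N:3]=[C:9]=O)[NH2:8]>>C[C:5](C)=[N:3][C:9](=O)[NH2:8]`. A carbon-nitrogen bond forms, a carbon-nitrogen bond breaks, a carbon-nitrogen single bond becomes a double bond and a carbon-nitrogen double bond becomes a single bond: this pattern the step shares with the other members of its class, steps that start from one molecule, all from a public data set, all recomputed alike. In the steps of one class the same bonds change and the same ones share an atom; the members have at most 10 non-hydrogen atoms. What is C9 in this molecule? It is the central carbon of the isocyanate group, doubly bonded to N3 and to its oxygen. Which bonds change, then? The N8-C9 bond forms and the C5-N8 bond breaks, and in the same step the N3-C9 bond drops to a single bond while the C5-N3 bond rises to a double bond. And the saddle point? There the reacting atoms C5, N3, C9 and N8 form a ring of four atoms. What is new in the product? C5 is now an imine carbon bearing two methyl groups and a double bond to N3, and C9 now bears the amino group of N8 beside its carbonyl oxygen. Geometries from B3LYP-D3(BJ)/def2-SVP; on them electronic energies in the gas phase, barriers from the minimum at the reactant end of the path. From M06-2X/def2-TZVP to ωB97M-V/def2-TZVP this step's barrier goes from 43.7 kcal/mol to 41.0 kcal/mol: by -2.7 kcal/mol. The 116 steps of its class computed alike show -1.6 kcal/mol in the median for that change, eight of ten between -2.4 kcal/mol and -0.6 kcal/mol: this step lies under the lower end of that span. Take the barrier at M06-2X/def2-TZVP of a next step computed alike and add the median of its class; the barrier at ωB97M-V/def2-TZVP should lie within 1.0 kcal/mol of that: of the steps counted, eight of ten or more bear that out. Taken as it is, this step's barrier at M06-2X/def2-TZVP misses the one at ωB97M-V/def2-TZVP by 2.7 kcal/mol; the class's median added gives a sum of 42.1 kcal/mol, 1.1 kcal/mol away: outside the allowance. This step is itself among the 116 steps counted.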